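In the step `C[N+:8](C)([CH2:6][CH3:2])[CH-:1][c:5]1cccc(F)c1>>[CH2:2]=[CH2:6].C[N:8](C)[CH2:1][c:5]1cccc(F)c1`, which bonds are made and broken, and what can be said of a further step of its class? The bond H2-C1 forms, and the bonds H2-C2 and C6-N8 break. As drawn, from left to right, this step is an alpha',beta elimination of a free ammonium ylide over five centres, the ylide carbon taking the beta hydrogen, giving an alkene and a tertiary amine.

On the left stands a single molecule, `[CH3:2][CH2:6][N+:8](C)(C)[CH-:1][c:5]1cccc(F)c1`. Its N8 bears a formal positive charge and four carbon substituents: two methyl groups, C6 of an ethyl group, and C1. C1 bears the formal negative charge, one hydrogen and C5, the ring carbon of a benzene ring whose fluorine stands meta to C5. C6 is a methylene carbon bonded to N8 and C2, and C2 is a methyl carbon, with H2 as one of its three hydrogens. On the right stand two molecules. One is ethene, `[CH2:2]=[CH2:6]`, in which C2-C6 rises to a double bond and each of the two carbons carries two hydrogens. The other is the uncharged amine `C[N:8](C)[CH2:1][c:5]1cccc(F)c1`, with N8 bearing the two methyl groups and C1. In it C1 is a methylene carbon that carries the former H2 and one further hydrogen, between N8 and the fluorinated ring.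

One set of geometries, optimised at B3LYP-D3(BJ)/def2-SVP, serves both levels; all energies are electronic energies in the gas phase; reaction energies are differences between the separate, relaxed molecules of the two sides. At B3LYP/def2-SVP this step's reaction energy is -33.1 kcal/mol; at B3LYP-D3(BJ)/def2-SVP it is -25.3 kcal/mol; that is a shift of +7.8 kcal/mol. Among the 34 steps counted for this class, the same change of level shifts the reaction energy by +7.7 kcal/mol in the median, by +6.8 kcal/mol to +7.9 kcal/mol in eight of ten; this step, one of those counted, lies inside that span. As to a further step of the class, the reaction energy at B3LYP-D3(BJ)/def2-SVP is estimated as the one at B3LYP/def2-SVP plus 7.7 kcal/mol; 0.9 kcal/mol is the margin, that span's farthest reach from its median; that margin is on the change of level alone. Applied to this step, the rule turns -33.1 kcal/mol into -25.4 kcal/mol (plus 7.7 kcal/mol); at B3LYP-D3(BJ)/def2-SVP the calculation gives -25.3 kcal/mol; the difference, 0.1 kcal/mol, is inside the margin.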